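Notes to self on this one step: `[O-][n+]1c(c(no1)C[N:3]1CCC(C)CC1)-c1ccc(F)cc1.C[CH2:2][Br:9]>>C[CH2:2][N@+:3]1(Cc2no[n+]([O-])c2-c2ccc(F)cc2)CC[C@@H](C)CC1.[Br-:9]`.

The forecaster thought of charge at once: two neutral molecules would have to become an ion pair. It reasoned that the lone pair of N3 should attack C2 from the back while bromide left. It argued that this charge separation would be costly, with nothing around the partners to carry the charges. It judged N3 a fairly basic nitrogen, and it expected the polarizable substrate to help. It thought the attached electron-poor ring would lower the nucleophilicity of N3 somewhat, and, probably mistakenly, it expected the same ring to help with the positive charge, which the ring's inductive pull in fact destabilizes. The three carbon substituents on N3 and the methyl group on C2 were thought to add cost. The forecaster expected the attraction between the partners to offset part of the barrier. From these weights the forecaster inferred a single figure for the barrier. The forecaster pictured a late transition state because charge separation would be paid for largely through attraction between the nascent ammonium and bromide. It expected a clear stretch in C2-Br9 and a fairly short N3-C2. It thought the substituents on N3 and C2 would keep N3-C2 from getting much shorter.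

The drawing shows a halide displacement at carbon by a tertiary amine.

Both geometries and energies rest on OrbMol v2, which is a neural network potential. Counting starts at the separated molecules, in gas-phase electronic energy, unless noted.

Now the height: the calculation comes to a barrier of 22.7 kcal/mol. The blind forecast of 24.0 kcal/mol for the barrier was 1.3 kcal/mol too high. The path started from one starting conformer.

Bond orders (Wiberg) and charges are from GFN2-xTB. Charges come next: the substrate has given up charge at the saddle point, and the bromoethane has taken up charge at the saddle point. The two changing bonds show a bond order of 0.35 for N3-C2 at the saddle point and a bond order of 0.53 for C2-Br9. The reacting atoms form an angle N3-C2-Br9 of 161° in the transition state.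

The new ammonium centre has an N3-C2 separation of 1.52 Å at the path's end. For the forming bond, the computation gives N3-C2 at 2.00 Å at the saddle. The forecast of 2.02 Å for N3-C2 was 0.02 Å too long.

Bromoethane itself has C2-Br9 at 1.95 Å in the path's first minimum. The leaving side then shows C2-Br9 at 2.52 Å at the saddle. The guess of 2.58 Å for C2-Br9 lay 0.06 Å too long. The potential stands in for ωB97M-V in def2-TZVPD.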